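`COC(=O)[C:7](C)=[N+:8]=[N-:6].FC(F)(F)[C:3]#[CH:9]>>COC(=O)[C@:7]1(C)[N:8]=[N:6][CH:9]=[C:3]1C(F)(F)F`

`CC[C:7](C)=[N+:8]=[N-:6].FC(F)(F)[C:3]#[CH:9]>>CC[C@@:7]1(C)[N:8]=[N:6][CH:9]=[C:3]1C(F)(F)F`

Read from left to right, both reactions drawn here are of one class: each is a 1,3-dipolar cycloaddition of a diazo compound to an alkyne.

One change separates the two drawings: the group on C7 is methoxycarbonyl in the methoxycarbonyl member and ethyl in the ethyl member. Everything else is shared. In both, the diazo partner has C7 carrying a methyl group as well and double-bonded to N8; N8 has the formal plus charge and N6, the terminal nitrogen, the formal minus. The other molecule is a terminal alkyne, with C3 and C9 joined by the triple bond: C3 carries a trifluoromethyl group, C9 a hydrogen. Two bonds form, C7-C3 and N6-C9, and nothing breaks outright. C7-N8 drops to a single bond, and the triple bond C3-C9 becomes a double bond. The changed group therefore stands directly on a reacting atom: C7 gains a bond, the new C7-C3. Products: in each member a five-membered ring closes, running C7, N8, N6, C9, C3, neutral as drawn, with double bonds between N8 and N6 and between C3 and C9. C7 is now a saturated ring carbon with four single bonds: to N8, to C3, to methyl and to the changed group. The trifluoromethyl group stays on C3.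

The zero of both barriers is the separated molecules; two barriers that lie 1.0 kcal/mol or less apart count as too close to call; the kind of energy and the medium stay the same throughout: electronic energy, in the gas phase; no structure is optimised anew for either level: the geometries are those of B3LYP-D3(BJ)/def2-SVP.

At M06-2X/def2-TZVP the calculation gives 15.4 kcal/mol for the methoxycarbonyl member and 7.7 kcal/mol for the ethyl member: the ethyl member has the lower barrier, by 7.7 kcal/mol.

For the methoxycarbonyl member the barrier at ωB97M-V/def2-TZVP is 13.5 kcal/mol, for the ethyl member it is 6.3 kcal/mol; between the two lies a gap of 7.2 kcal/mol, the ethyl member being the lower.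

The barriers move by -1.9 kcal/mol for the methoxycarbonyl member and by -1.4 kcal/mol for the ethyl member between M06-2X/def2-TZVP and ωB97M-V/def2-TZVP: the gap (the ethyl member's barrier less the methoxycarbonyl member's) goes from -7.7 kcal/mol to -7.2 kcal/mol and so moves by 0.5 kcal/mol.

Among 329 counted pairs that 315 reactions of the class form, the median size of a barrier's move is 1.7 kcal/mol, that of a gap's move 0.2 kcal/mol; 0.5 kcal/mol or less is the move of eight gaps in ten; counted over the 252 pairs whose gap is called at M06-2X/def2-TZVP: the same order at ωB97M-V/def2-TZVP in 239, the other order in none, too close to call in 13; the count takes in this pair too.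

As for a further pair of this class, take the gap at M06-2X/def2-TZVP as the estimate of the gap at ωB97M-V/def2-TZVP, usually to within 0.5 kcal/mol; a barrier by itself moves by 1.7 kcal/mol in the median, at least twice as far as a gap (0.2 kcal/mol); these numbers are on the change of level alone, not on how true either level is.

This pair's own move of the gap, 0.5 kcal/mol, lies within the 0.5 kcal/mol that covers eight cases of ten; the ethyl member has the lower barrier at M06-2X/def2-TZVP and at ωB97M-V/def2-TZVP alike: the order holds.

How often such an estimate holds was counted on some computed cases of the class; for further cases it may hold less often.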